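The discussion starts at the reactant end of the path, with the open-chain species `FC(F)(F)[C:4](=[CH2:9])[N-:8][N+:1]#[C:7]C1OCCO1`. Its atoms can be read along the chain. C9 is a terminal methylene carbon, joined by a double bond to C4. C4 carries the trifluoromethyl group and is bonded to N8, which bears the formal negative charge. N8 is bonded to N1, which bears the formal positive charge, and N1 is joined by a triple bond to C7. C7 carries the dioxolane ring. The reacting chain thus has C9 at one end and C7 at the other.

The species at the other end of the path is `FC(F)(F)[C:4]1=[N:8][N:1]=[C:7](C2OCCO2)[CH2:9]1`. As drawn, from left to right, this step is a 1,5-electrocyclisation of an N-vinyl nitrile imine.

In this product, C4 keeps the trifluoromethyl group and C7 keeps the dioxolane ring, while C9 stands between C4 and C7. The drawn product has a new five-membered ring that holds both nitrogen atoms. Comparing the two drawings, one bond forms, C7-C9, and no bond breaks. C4-C9 drops to a single bond, and N8-C4 rises to a double bond. C7-N1 is drawn triple in the reactant and double in the product. N8-N1 is drawn single at both ends, and the formal charges on N8 and N1 are absent from the product. C9 carries two hydrogen atoms in both drawings.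

Throughout, the setting, unless another is named: electronic energy, B3LYP-D3(BJ)/def2-SVP, the gas phase, with a barrier measured from the minimum at the reactant end of the path. For the bonds, by bond order is meant the Wiberg bond order in the IAO basis, by charge the IAO charge. The path has a single stage.

The bond to look at along the way is C7-C9, the one new bond of the drawing. At 26% of the stretch of the path in which the bonds change, the electronic energy at B3LYP-D3(BJ)/def2-SVP in the gas phase is 18.3 kcal/mol above the minimum at the reactant end of the path, with C7-C9 at 2.42 Å (bond order 0.29).

Where does the transition state lie? 31% of the stretch of the path in which the bonds change lies before the transition state. How far has the bond change come at that point? Judged by how far the bond change has come at the transition state, 27% (under 40% early, over 60% late), the transition state is early; the per cent of the stretch says where it lies on the way, which is another measure.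

How high is the barrier? The calculation gives a barrier of 18.5 kcal/mol at B3LYP-D3(BJ)/def2-SVP in the gas phase, in electronic energy, above the minimum at the reactant end of the path. Beside it stands a barrier of 15.7 kcal/mol at ωB97M-V/def2-TZVP//B3LYP-D3(BJ)/def2-SVP in the gas phase, in electronic energy, above the minimum at the reactant end of the path.

Where on the stretch does C7-C9 reach the midpoint of its change? C7-C9 has made half of its change by 48% of the stretch of the path in which the bonds change.

The atoms to look at next are C7 and C9. At 97% of the stretch of the path in which the bonds change, the electronic energy at B3LYP-D3(BJ)/def2-SVP in the gas phase is 19.8 kcal/mol below the minimum at the reactant end of the path, with C7-C9 at 1.65 Å (bond order 0.96).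

At 97% of that stretch the path is not yet at its end: the energy there lies 16.9 kcal/mol above the minimum at the product end of the path. For the step as drawn, the calculation finds a reaction energy of -36.7 kcal/mol at B3LYP-D3(BJ)/def2-SVP in the gas phase, in electronic energy, between the minima at the two ends of the path. This step's reaction energy is better taken from ωB97M-V/def2-TZVP, which on the same geometries gives -47.5 kcal/mol.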